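`C=[C:5]([C:6](N)=[CH2:3])[N:8](C)N`

One bond has to be made in this step, N8-C3, and none has to be broken outright. In the reactant `C=[C:5]([C:6](N)=[CH2:3])[N:8](C)N` the nitrogen N8 carries a methyl group and an amino group and is attached to C5. C5 in turn is joined to C6, and C6 bears an amino group and the terminal methylene carbon C3. When N8-C3 forms, the atoms N8, C5, C6 and C3 are tied into a ring, and the product `C=[C:5]1[C-:6](N)[CH2:3][N@+:8]1(C)N` is drawn with a positive formal charge on N8 and a negative one on C6. In the same step C6-C3 drops to a single bond. At the saddle point the reacting atoms form a ring of four atoms.

The saddle point and the minima on both sides of it were optimised at B3LYP-D3(BJ)/def2-SVP in the gas phase; the other two levels considered are single points on those geometries. Two questions are open. How high is the barrier to this ring closure? And by how much does the number move when the level is changed while the geometries stay as they are?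

A convention is needed at this point: barriers are counted from the minimum at the reactant end of the path; unless something else is named they are given in electronic energy, in the gas phase, at B3LYP-D3(BJ)/def2-SVP.

The shifts come ahead of the absolute values. For the same method without its dispersion term, the calculation gives the following: set against B3LYP-D3(BJ)/def2-SVP, B3LYP/def2-SVP//B3LYP-D3(BJ)/def2-SVP moves the barrier, counted from the minimum at the reactant end of the path, by 0.2 kcal/mol, which counts as about the same, both in electronic energy in the gas phase. Going on to the third level, set against B3LYP-D3(BJ)/def2-SVP, M06-2X/def2-TZVP//B3LYP-D3(BJ)/def2-SVP moves the barrier, counted from the minimum at the reactant end of the path, by 0.6 kcal/mol, which counts as about the same, both in electronic energy in the gas phase.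

What is shown concerns these three levels and this one saddle point. As for the barriers themselves, the calculation finds that on the geometries optimised at B3LYP-D3(BJ)/def2-SVP, the saddle point's and those of the minima on both sides, the barrier in electronic energy above the minimum at the reactant end of the path in the gas phase comes to 67.2 kcal/mol at B3LYP-D3(BJ)/def2-SVP, 67.4 kcal/mol at B3LYP/def2-SVP and 67.8 kcal/mol at M06-2X/def2-TZVP.

The energy of the ring-closed product relative to the open reactant is a separate matter. At the geometry's own level the calculation gives a reaction energy of 59.3 kcal/mol in electronic energy between the minima at the two ends of the path at B3LYP-D3(BJ)/def2-SVP in the gas phase. The second level yields a reaction energy of 59.6 kcal/mol in electronic energy between the minima at the two ends of the path at B3LYP/def2-SVP//B3LYP-D3(BJ)/def2-SVP in the gas phase. The third level yields a reaction energy of 56.1 kcal/mol in electronic energy between the minima at the two ends of the path at M06-2X/def2-TZVP//B3LYP-D3(BJ)/def2-SVP in the gas phase.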